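`Br/[CH:4]=[CH:8]/[CH:5]=[CH2:2].N#CCOC(=O)[CH:1]=[CH2:9]`

Let us begin with the bonds. Two new bonds are needed: C2-C9 forms, and C4-C1 forms. You can read the partners off the drawings: the diene `Br/[CH:4]=[CH:8]/[CH:5]=[CH2:2]` carries its bromine on C4, and the alkene `N#CCOC(=O)[CH:1]=[CH2:9]` carries the ester group on C1. Within the diene, C2-C5 drops to a single bond and C8-C4 drops to a single bond, while C5-C8 rises to a double bond. In the alkene, C9-C1 drops to a single bond. What comes out? A cyclohexene, `N#CCOC(=O)[C@H]1CCC=C[C@H]1Br`, with bromine and ester group on neighbouring ring carbons. At the saddle point the reacting atoms form a ring of six, the diene is s-cis and the approach is endo.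

Now the question you came for. How high is the barrier? Before you write down any number, ask two things. From where is it counted? And at which level of theory is it evaluated?

We need a convention: unless something else is named, an energy here is an electronic energy at ωB97M-V/def2-TZVP on geometries from B3LYP-D3(BJ)/def2-SVP in the gas phase, and a barrier is counted from the separated molecules. On those terms the calculation gives a 14.4 kcal/mol barrier in electronic energy above the separated molecules at ωB97M-V/def2-TZVP//B3LYP-D3(BJ)/def2-SVP in the gas phase.

What if you start the count elsewhere? There is a second starting point to try. For the same saddle point you then find a 17.9 kcal/mol barrier in electronic energy above the complex of the two partners at ωB97M-V/def2-TZVP//B3LYP-D3(BJ)/def2-SVP in the gas phase. How far apart do the two zeros lie at the level of the geometry itself? There, counted from the complex of the two partners the barrier in electronic energy at B3LYP-D3(BJ)/def2-SVP in the gas phase is 5.8 kcal/mol higher than counted from the separated molecules. The depth of the complex is no sharp number here: in a double-zeta basis close partners borrow each other's basis functions, and that lowers both the complex and the transition state by a few kcal/mol against the separated molecules.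

Next, keep the geometries and the zero fixed and change the level alone. What does each one say? Side by side, the barrier in electronic energy above the separated molecules in the gas phase, always with the saddle point and the minima on both sides as optimised at B3LYP-D3(BJ)/def2-SVP, comes to 6.5 kcal/mol at B3LYP-D3(BJ)/def2-SVP, 6.4 kcal/mol at B3LYP-D3(BJ)/6-31G(d), 11.3 kcal/mol at B3LYP-D3(BJ)/def2-TZVP, 9.4 kcal/mol at M06-2X/6-31G(d) and 14.4 kcal/mol at ωB97M-V/def2-TZVP. You can also take each against the geometry's own level. To start with the other double-zeta basis, in electronic energy in the gas phase, the change from B3LYP-D3(BJ)/def2-SVP to B3LYP-D3(BJ)/6-31G(d)//B3LYP-D3(BJ)/def2-SVP moves the barrier, counted from the separated molecules, by 0.0 kcal/mol, which counts as about the same. With the triple-zeta basis, in electronic energy in the gas phase, the change from B3LYP-D3(BJ)/def2-SVP to B3LYP-D3(BJ)/def2-TZVP//B3LYP-D3(BJ)/def2-SVP raises the barrier, counted from the separated molecules, by 4.8 kcal/mol. And for the other functional, in electronic energy in the gas phase, the change from B3LYP-D3(BJ)/def2-SVP to M06-2X/6-31G(d)//B3LYP-D3(BJ)/def2-SVP raises the barrier, counted from the separated molecules, by 3.0 kcal/mol.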